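In `C[c:8]1[cH:5][n:6][c:9](N)[nH:1]1>>[H]/[N:1]=[C:8](\C)[CH:5]1[N:6]=[C:9]1N`, the bond to be made is C9-C5 and the bond to be broken is N1-C9. Sorted by what happens to the bonds, this step stands with steps that start from one molecule, from two public data sets, recomputed at one level, in which likewise a carbon-carbon bond forms, an aromatic carbon-nitrogen bond breaks, two aromatic carbon-nitrogen bonds become double bonds, an aromatic carbon-carbon bond becomes a single bond and an aromatic carbon-nitrogen bond becomes a single bond. The sorting looks at the changing bonds and at which of them share an atom, at nothing beyond in the molecule; the members hold up to 9 non-hydrogen atoms.

What is the reactant? It is an imidazole, a five-membered ring of two nitrogens and three carbons that runs N1, C8, C5, N6, C9 and back to N1.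

What sits at the reacting atoms? N1 carries a hydrogen, C8 a methyl group, C5 a hydrogen and C9 an amino group; N6 carries nothing beyond its two ring neighbours. C9 stands between the two nitrogens. C5 and C9 are not bonded to each other; they share the neighbour N6.

How do the bonds change between these atoms? C9-C5 forms, joining the two neighbours of N6. N1-C9 breaks, and the five-membered ring opens. C8-C5 drops to a single bond, C5-N6 drops to a single bond, and N1-C8 and N6-C9 rise to double bonds.

What is new in the product? It is an isomer of the reactant with a three-membered ring of C5, N6 and C9 in place of the five-membered one. C9 on that ring bears the amino group. C5 bears a hydrogen and an open side chain through C8. C8 carries the methyl group and a double bond to N1, an imine nitrogen with its hydrogen.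

In this class one molecule passes through the saddle point; its barriers here are measured from the minimum at the reactant end of the path, at B3LYP-D3(BJ)/def2-SVP, on that level's own geometries and harmonic frequencies, the gas ideal at 1 atm, 298.15 K. Zero-point energy, thermal enthalpy and entropy all change on the way up; the first two changes, and minus the temperature times the third, make the electronic barrier a free energy of activation. This step's barrier: 89.0 kcal/mol in electronic energy, 84.6 kcal/mol in free energy; the correction is -4.4 kcal/mol. By itself the entropy term is -1.0 kcal/mol: on one molecule's way to the saddle point, translation and nearly all rotation stay as they were. Over 51 counted steps of the class: a median correction of -4.2 kcal/mol, -5.1 kcal/mol to -3.2 kcal/mol for four in five; this step's correction lies inside that range. To estimate a further step of this class, take 4.2 kcal/mol off its electronic barrier and expect to be within 1.0 kcal/mol, as for at least four in five counted steps. The rule's answer for this step is 84.8 kcal/mol, the calculated barrier 84.6 kcal/mol; they part by 0.2 kcal/mol: inside the margin.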